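`CC[N:6]=[N+:7]=[N-:2].CCC[C:9]#[C:3]C`

Let us start at the board with what is drawn. On the azide, an ethyl group sits on N6, N7 is the central nitrogen with the formal plus charge, and N2 is the bare end with the formal minus charge. On the alkyne, a propyl group sits on C9 and a methyl group sits on C3. Here is the step: `CC[N:6]=[N+:7]=[N-:2].CCC[C:9]#[C:3]C>>CCC[c:9]1[n:2][n:7][n:6](CC)[c:3]1C`. Two bonds form, N6-C3 and N2-C9, and the product carries a ring of five atoms.

As drawn, from left to right, this step is a 1,3-dipolar cycloaddition of an azide to an alkyne.

What should such a climb cost? The forecaster judged neither partner to be activated. It reasoned that the azide must bend from its linear shape and the alkyne must distort as the bonds form. The forecaster assumed wide frontier orbital gaps for both pairings. It argued that the alkyl groups on C3 and C9 should raise the barrier further. The forecaster reasoned that trading a carbon-carbon pi bond and a nitrogen-nitrogen pi bond for two new bonds and a ring should be exothermic.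

Let us fix the ground we stand on: here the level is ωB97M-V/def2-TZVP//B3LYP-D3(BJ)/def2-SVP in the gas phase, energies are told in electronic energy and a barrier is measured from the separated molecules, save where something else is named. The step has to clear a 21.0 kcal/mol barrier in electronic energy above the separated molecules at ωB97M-V/def2-TZVP//B3LYP-D3(BJ)/def2-SVP in the gas phase. The blind forecast of 27.0 kcal/mol for the barrier in electronic energy above the separated molecules at ωB97M-V/def2-TZVP//B3LYP-D3(BJ)/def2-SVP in the gas phase lies 6.0 kcal/mol over the calculated value.

From where do we count? Now we move the zero to the complex: the same saddle point carries a 25.2 kcal/mol barrier in electronic energy above the complex of the two partners at ωB97M-V/def2-TZVP//B3LYP-D3(BJ)/def2-SVP in the gas phase. The level of the geometries has its own distance between the two zeros. Counted from the complex of the two partners the barrier in electronic energy at B3LYP-D3(BJ)/def2-SVP in the gas phase is 6.0 kcal/mol higher than counted from the separated molecules. The depth of the complex is no sharp number here: in a double-zeta basis close partners borrow each other's basis functions, and that lowers both the complex and the transition state by a few kcal/mol against the separated molecules.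

Next we keep the geometries and change the level. On the geometries optimised at B3LYP-D3(BJ)/def2-SVP, the saddle point's and those of the minima on both sides, the barrier in electronic energy above the separated molecules in the gas phase comes to 15.4 kcal/mol at B3LYP-D3(BJ)/def2-SVP, 21.1 kcal/mol at M06-2X/6-311+G(d,p), 23.9 kcal/mol at M06-2X/def2-TZVP, 15.6 kcal/mol at PBE0-D3(BJ)/def2-SVP and 21.0 kcal/mol at ωB97M-V/def2-TZVP. Three shifts against the geometry's own level are worth writing up. First on the board, set against B3LYP-D3(BJ)/def2-SVP, PBE0-D3(BJ)/def2-SVP//B3LYP-D3(BJ)/def2-SVP moves the barrier, counted from the separated molecules, by 0.2 kcal/mol: the two values count as about the same; both barriers are in electronic energy in the gas phase. Second, set against B3LYP-D3(BJ)/def2-SVP, M06-2X/6-311+G(d,p)//B3LYP-D3(BJ)/def2-SVP raises the barrier, counted from the separated molecules, by 5.7 kcal/mol; both barriers are in electronic energy in the gas phase. Third, set against B3LYP-D3(BJ)/def2-SVP, M06-2X/def2-TZVP//B3LYP-D3(BJ)/def2-SVP raises the barrier, counted from the separated molecules, by 8.5 kcal/mol; both barriers are in electronic energy in the gas phase.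

Where does the step lead? We reach a -69.8 kcal/mol reaction energy in electronic energy between the minima at the two ends of the path at ωB97M-V/def2-TZVP//B3LYP-D3(BJ)/def2-SVP in the gas phase. The geometry's own level gives a -67.6 kcal/mol reaction energy in electronic energy between the minima at the two ends of the path at B3LYP-D3(BJ)/def2-SVP in the gas phase. The separated sides give a -74.0 kcal/mol reaction energy in electronic energy between the separate, relaxed molecules of the two sides at ωB97M-V/def2-TZVP//B3LYP-D3(BJ)/def2-SVP in the gas phase. The blind forecast of -55.0 kcal/mol for the reaction energy in electronic energy between the separate, relaxed molecules of the two sides at ωB97M-V/def2-TZVP//B3LYP-D3(BJ)/def2-SVP in the gas phase lies 19.0 kcal/mol over the calculated value.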